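The forecaster could see the structures, the bonds that change, the level of theory, the medium and the question asked; it could see no number of the calculation. The reaction as drawn is `C[C:8]([O:5][C:4](NC1=C([C@H](c2ccc(cc2)N(C)C)c2c(n[nH]c2N1)C)C(=O)N)=[O:6])([CH3:2])C>>c1(ccc([C@H]2C(C(N)=O)=C(Nc3c2c(n[nH]3)C)N[C:4](=[O:5])[OH:6])cc1)N(C)C.[CH2:2]=[C:8](C)C`.

Read left to right, the step is a loss of isobutene from a tert-butyl carbamate.

In the reactant, C4 bears the carbonyl oxygen O6, the singly bonded oxygen O5 and a nitrogen. O5 joins C4 to the tertiary carbon C8, and C8 bears three methyl groups, one of which is C2 with its hydrogen H2. In the products, the former H2 sits on O6, and C8 and C2 belong to isobutene. The drawing names three bonds that form or break: O6-H2 forms, O5-C8 breaks and C2-H2 breaks. C4-O6 turns into a single bond, C4-O5 becomes double, and C8-C2 becomes double.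

From these structures the forecaster pictured a polar transition state close to a tert-butyl cation held against a carbamate anion. It reasoned that C8 could carry positive charge well because of its three alkyl groups. The forecaster argued that charge separation would find no stabilisation in the gas phase, and that this would keep the barrier up. It reasoned that the nitrogen lone pair would raise the basicity of O6 and that this should lower the barrier a little. The forecaster judged that the attached enamine-type carbon and its carboxamide group would share that donation, so the effect should stay modest. The forecaster reasoned that loosening of the breaking bond would offset the lost rotation of the methyl and tert-butyl groups, so the entropy term should be small. The forecaster reasoned that the methyl carbon would be a weak acid until the cation had developed and that the carbonyl oxygen would be quite basic by then. The proton should therefore sit near the midpoint, with C2-H2 stretched and O6-H2 slightly the longer distance.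

Energies and coordinates were computed with a neural network potential, OrbMol v2. The potential approximates ωB97M-V in def2-TZVPD. Each electronic energy holds a correction from a small network trained on like steps at the potential's target DFT level.

Gas-phase free energy (1 atm, 298 K, low modes after Grimme) is meant, measured from the reactant-side minimum.

For the height of the step the computation gives an activation barrier of 36.2 kcal/mol. The blind guess of 35.0 kcal/mol for the barrier lies 1.2 kcal/mol under the calculated value. The step as a whole comes with a 12.0 kcal/mol reaction energy, between the path's two minima, with the products still together as one complex. A single initial conformer stands behind the barrier.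

GFN2-xTB yielded the bond orders, of Wiberg's kind.

The bond between the carbamate oxygen and the tertiary carbon comes into view with O5-C8 at 1.47 Å at the reactant end; the saddle point has O5-C8 measuring 2.30 Å at the transition state. The same bond appears as O5-C8 with a bond order of 0.14. Around the carbamate carbon the saddle point has C4-O6 with a bond order of 1.31 and C4-O5 with a bond order of 1.47, and the alkene bond appears as C8-C2 with a bond order of 1.37. The two bonds to the transferring hydrogen appear there as C2-H2 with a bond order of 0.55 and O6-H2 with a bond order of 0.26.

C2 and H2 come next: the reactant has C2-H2 of length 1.09 Å at the path's reactant end, and the saddle point has C2-H2 measuring 1.24 Å in the transition structure. The guess of 1.29 Å for C2-H2 is 0.05 Å longer than the calculated value. For O6, the product has O6-H2 at 0.98 Å at the product end, and the saddle point has O6-H2 measuring 1.43 Å at the saddle point. The forecast of 1.35 Å for O6-H2 is 0.08 Å shorter than the calculated value. Not drawn is a hydrogen bond at all three points, from a hydrogen on nitrogen to O6. The thermal terms stem from the uncorrected potential.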